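On seeing `N#CC/[CH:2]=[CH:6]/[CH2:4][O:3][CH:7]=[CH2:9]` beside `N#CC[C@@H:2]([CH2:9][CH:7]=[O:3])[CH:6]=[CH2:4]`, the forecaster thought of a shift around a six-membered ring. As drawn, O3-C4 breaks and C9-C2 forms. C7-O3 rises to a double bond, and so does C4-C6. C9-C7 drops to a single bond, and so does C6-C2. C2 carries a methylene group that ends in the cyano group.

How high should the climb be? The forecaster reasoned that the parent system without the substituent sets the scale. It reasoned that the cyanomethyl group on C2 should move the barrier only slightly, perhaps upward. What should the two partial bonds look like? The forecaster expected a long C9-C2 contact, a weak partial bond between two alkene ends. It expected O3-C4 to be stretched beyond a single bond but not yet cleaved. Where on the path should the saddle point lie? The forecaster judged that both bonds would be roughly midway in their development. It reasoned that the substituent on C2 should push the saddle point in neither direction, so it guessed a central transition state.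

Before any of this can be weighed, one has to know that a true saddle point was located. The optimised structure has the reacting atoms in a ring of six atoms, a chair, and it shows a single imaginary frequency of 452i cm-1. What moves in that mode? Here of the stretching of the two forming and breaking bonds in the imaginary mode, C9-C2 makes up 45%, and of the stretching of the two forming and breaking bonds in the imaginary mode, O3-C4 makes up 55%.

Next, how long is the carbon-carbon contact? The calculation finds C9-C2 at 2.34 Å at the transition state, against C9-C2 at 1.54 Å at the product end of the path. The blind forecast of 2.25 Å for C9-C2 at the transition state was 0.09 Å too short, which counts as a hit.

And the carbon-oxygen bond? It starts as O3-C4 at 1.42 Å at the reactant end of the path, and the saddle point has O3-C4 at 1.93 Å at the transition state. On this second distance, the forecast of 1.95 Å for O3-C4 was 0.02 Å too long, which counts as a hit.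

Lengths alone do not say how much bonding is left, and that calls for a definition: by bond order is meant the Wiberg bond order in the IAO basis, by charge the IAO charge, at B3LYP-D3(BJ)/def2-SVP. The two partial bonds appear as C9-C2 with a bond order of 0.32 at the transition state and O3-C4 with a bond order of 0.43. Around the rest of the ring stand C7-O3 with a bond order of 1.40, C4-C6 with a bond order of 1.39 and C9-C7 with a bond order of 1.51. The sixth bond is C6-C2 with a bond order of 1.51.

How far along is each change? In the calculation C9-C2 has made 32% of its change in bond order, while O3-C4 has made 55% of its change in bond order. As a mean, the two forming and breaking bonds have made 43% of their change in bond order on average. The computed structure also carries a synchronicity of 0.74 at the transition state, and along the path the bonds change in one stage. As to the place of the saddle point on the path, the blind forecast that the transition state would be central holds: the saddle point is central.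

Does charge shift on the oxygen? The analysis has O3 with a charge of -0.33 e at the reactant end of the path and O3 with a charge of -0.41 e at the transition state.

What remains is the energy, and for it a convention must be fixed: energies are given in electronic energy at B3LYP-D3(BJ)/def2-TZVP//B3LYP-D3(BJ)/def2-SVP in the gas phase, unless something else is named, and a barrier is counted from the reactant at its lowest located minimum. Between the two ends the computed result is a -16.9 kcal/mol reaction energy in electronic energy between the separate, relaxed molecules of the two sides at B3LYP-D3(BJ)/def2-TZVP//B3LYP-D3(BJ)/def2-SVP in the gas phase. The climb to the chair comes out as a barrier of 27.9 kcal/mol in electronic energy above the reactant at its lowest located minimum at B3LYP-D3(BJ)/def2-TZVP//B3LYP-D3(BJ)/def2-SVP in the gas phase. The blind forecast of 29.5 kcal/mol for the barrier in electronic energy above the reactant at its lowest located minimum at B3LYP-D3(BJ)/def2-TZVP//B3LYP-D3(BJ)/def2-SVP in the gas phase was 1.6 kcal/mol too high, which counts as a hit.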